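Which groups sit on and next to the reacting atoms in `CCC[C:7]1=[CH:8][C@@H:1](C)[S:3](=O)(=O)[CH2:6]1>>CCC[C:7](/[CH:8]=[CH:1]/C)=[CH2:6].O=[S:3]=O`? S3 lies in a five-membered ring and carries two oxygens, each drawn with a double bond. It is bonded to C1, a stereocentre with a methyl group and one hydrogen, and to C6, a methylene. As drawn, from left to right, this step is a cheletropic loss of sulfur dioxide from a 3-sulfolene to a diene. What does that ask of the bonds? Two bonds break, C1-S3 and C6-S3, both to the same sulfur. Now look at the carbons between C1 and C6. C1 is joined to C8, which carries one hydrogen and is drawn double to C7, and C7 bears the propyl chain and is bonded to C6. What becomes of that double bond? C8-C7 drops to a single bond, C1-C8 rises to a double bond, and C7-C6 rises to a double bond. What is new in the product? You now have an open chain with two carbon-carbon double bonds, joined through C8-C7. C6 is a terminal methylene on C7, and C1 bears its methyl group and one hydrogen on a double bond drawn trans. S3 ends as sulfur dioxide, bonded to its two oxygens alone. In this class one molecule passes through the saddle point; its barriers here are measured from the reactant at its lowest located minimum, at B3LYP-D3(BJ)/def2-SVP, on that level's own geometries and harmonic frequencies, the gas ideal at 1 atm, 298.15 K. A Gibbs free energy of activation adds to the electronic barrier the changes in zero-point energy, thermal enthalpy and, times minus the temperature, entropy. For this step the calculation gives 19.5 kcal/mol in electronic energy and 16.7 kcal/mol in free energy: its correction is -2.8 kcal/mol. Taken alone the entropy term amounts to -1.1 kcal/mol; with one molecule, translation is kept and rotation nearly so, and what changes is vibration. In the 488 steps counted for this class the median correction is -2.6 kcal/mol, four in five from -3.3 kcal/mol to -1.8 kcal/mol; this step's correction lies inside that range. An estimate for a further step of the class: its electronic barrier with 2.6 kcal/mol taken off, give or take 0.8 kcal/mol; at least four counted steps in five bear that out. The rule's answer for this step is 16.9 kcal/mol, the calculated barrier 16.7 kcal/mol; they part by 0.2 kcal/mol: inside the margin. This step's electronic barrier is better taken from ωB97M-V/def2-TZVP, which on the same geometries gives 33.3 kcal/mol.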